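`c1coc([CH2:5][OH:1])n1.COC[N:8]=[CH2:3]>>c1coc([CH:5]=[O:1])n1.COC[NH:8][CH3:3]`

`Fc1cccc([CH2:5][OH:1])c1.COC[N:8]=[CH2:3]>>Fc1cccc([CH:5]=[O:1])c1.COC[NH:8][CH3:3]`

As drawn, from left to right, either reaction is an uncatalysed transfer of two hydrogens from an alcohol to an imine.

Both reactions use the same imine, and the same named atoms react in each. The imine has a methylene end, C3, double-bonded to N8, and N8 carries a methoxymethyl group. The other partner is a primary alcohol, in which C5 holds O1, H5, a second hydrogen and a ring. On the alcohol, H5-C5 and O1-H1 break. On the imine, H5-C3 and H1-N8 form. C5-O1 rises to a double bond, and C3-N8 drops to a single bond. The one change between the two reactions is the group on C5, the carbon that gives up H5. In the oxazol-2-yl member, C5 is bonded directly to a five-membered ring, at the ring carbon between the ring oxygen and the ring nitrogen. In the 3-fluorophenyl member, C5 is bonded directly to a benzene ring, and the fluorine stands further off, meta to C5, with one ring carbon between them. Each member gives an aldehyde, with C5 bonded to O1, one hydrogen and that member's ring. Both also give the same secondary amine, with a methyl group and the methoxymethyl group on N8.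

The level and the medium stay the same throughout: B3LYP-D3(BJ)/def2-SVP, in the gas phase; both members' barriers are counted from the separated molecules; which barrier is the lower is said only for gaps over 1.0 kcal/mol; each structure is optimised at B3LYP-D3(BJ)/def2-SVP, and the harmonic frequencies are computed on it at the same level; the zero-point-corrected energy is the electronic energy plus the zero-point energy of the harmonic vibrations.

The oxazol-2-yl member comes to a barrier of 17.3 kcal/mol in electronic energy, the 3-fluorophenyl member to one of 13.7 kcal/mol: the 3-fluorophenyl member has the lower barrier, by 3.6 kcal/mol.

The barriers in the zero-point-corrected energy are 15.8 kcal/mol for the oxazol-2-yl member and 11.6 kcal/mol for the 3-fluorophenyl member; between the two lies a gap of 4.2 kcal/mol, the 3-fluorophenyl member being the lower.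

The change from electronic energy to the zero-point-corrected energy moves the oxazol-2-yl member's barrier by -1.5 kcal/mol and the 3-fluorophenyl member's by -2.1 kcal/mol; the gap, the 3-fluorophenyl member's barrier less the oxazol-2-yl member's, goes from -3.6 kcal/mol to -4.2 kcal/mol: a move of 0.6 kcal/mol.

Over 192 counted pairs, made of 189 reactions of this class, barriers move by 1.6 kcal/mol in the median, gaps by 0.2 kcal/mol, each taken without its sign; in eight of ten pairs the gap moves by 0.6 kcal/mol at most; of the 103 pairs whose gap is called in electronic energy, the order in the zero-point-corrected energy is the same in 94, the reverse in none and too close to call in 9; the class's count takes in this pair too.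

Where a further pair of the class comes in, the gap in electronic energy carries over to the zero-point-corrected energy as it is, within 0.6 kcal/mol in eight cases of ten; the barriers themselves move at least twice as far: 1.6 kcal/mol in the median against 0.2 kcal/mol; the 0.6 kcal/mol comes from the spread of the gaps' moves and says nothing of the error of the harmonic treatment.

This pair's gap moves by 0.6 kcal/mol, within the allowance of 0.6 kcal/mol; and the order stands: the lower barrier is the 3-fluorophenyl member's in electronic energy and in the zero-point-corrected energy.

How often such an estimate holds was counted on some computed cases of the class; for further cases it may hold less often.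

Outside that comparison, on the same geometries, the more reliable ωB97M-V/def2-TZVP gives electronic barriers of 30.0 kcal/mol for the oxazol-2-yl member and 25.6 kcal/mol for the 3-fluorophenyl member.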